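What did the forecaster have to go on? Only the drawn structures, the list of bonds that change, and the method; no energy, no length, no bond order. The reaction is `[O-:3][NH+:1]=[CH2:5].C=[CH2:4]>>C=[CH:4][O:3][NH:1][CH3:5]`, and partner A is `[CH2:5]=[NH+:1][O-:3]`, which bears N1, O3 and C5, and partner B is `C=[CH2:4]`, which bears C4 and H4. From the drawing alone this much is plain: C4-O3 forms, C5-H4 forms, C4-H4 breaks, and the product is `C=CONC`. The reacting atoms O3, N1, C5, H4 and C4 close a ring of five atoms at the transition state.

How did the reasoning go from there? The forecaster pictured an ene-like transfer of hydrogen around that ring. It reasoned that neither molecule carries a group that could help. The forecaster argued that a vinylic hydrogen should be costly to detach, and that its overlap across the ring would be poor. The barrier was therefore expected to lie above that of an ordinary cycloaddition of the same pair. The forecaster assumed a thermodynamic pull toward the product, and it reasoned that this pull would keep the saddle point from coming late. The carbon-oxygen contact was expected to be still long there, while the hydrogen should sit roughly midway between its two carbons. Weighing the one against the other, the forecaster judged that the transition state would be central.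

What has to be known first? The geometry of the saddle point, bond by bond. For the hydrogen's new bond, the optimised structure has C5-H4 measuring 1.55 Å at the transition state, against C5-H4 measuring 1.11 Å at the product end of the path. On that distance, the blind forecast of 1.40 Å for C5-H4 at the transition state came out 0.15 Å too short, which counts as a hit. And the bond it leaves? The same structure shows C4-H4 measuring 1.28 Å, set beside C4-H4 measuring 1.10 Å at the reactant end of the path. Next comes the oxygen's contact with the alkene carbon, where the calculation finds C4-O3 measuring 1.77 Å at the transition state and C4-O3 measuring 1.36 Å at the product end of the path. The blind forecast of 2.00 Å for C4-O3 at the transition state came out 0.23 Å too long.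

Lengths alone do not tell how far a bond has changed, and a second scale is needed: charges are IAO charges and bond orders are Wiberg bond orders in the IAO basis, at B3LYP-D3(BJ)/def2-SVP. On that scale, C4-O3 has covered 53% of the way to its product bond order at the transition state. For the hydrogen's old bond, C4-H4 has covered 37% of the way to its product bond order, and for its new one, C5-H4 has covered 37% of the way to its product bond order. Over the set, the three forming and breaking bonds have made 42% of their change in bond order on average. As to where the saddle point lies on the path, the blind forecast that the transition state would be central holds: the transition state is central.

What does it cost to get there? A convention must be fixed before any energy is quoted: energies are given in electronic energy at ωB97M-V/def2-TZVP//B3LYP-D3(BJ)/def2-SVP in the gas phase, unless something else is named, and a barrier is counted from the complex of the two partners. Where does the cost arise? In the split into the two molecules' shares, the 31.3 kcal/mol of electronic energy to distort partner A, the 24.7 kcal/mol of electronic energy to distort partner B and the electronic interaction energy of -13.6 kcal/mol between them add up to the barrier of 42.4 kcal/mol in electronic energy above the separated molecules at B3LYP-D3(BJ)/def2-SVP in the gas phase. That figure has its own starting point and method. Is there a pull toward the product at all? Between the ends of the path the calculation gives a -15.9 kcal/mol reaction energy in electronic energy between the minima at the two ends of the path at ωB97M-V/def2-TZVP//B3LYP-D3(BJ)/def2-SVP in the gas phase. What remains is the height of the saddle point itself, which comes out as a barrier of 52.0 kcal/mol in electronic energy above the complex of the two partners at ωB97M-V/def2-TZVP//B3LYP-D3(BJ)/def2-SVP in the gas phase. Concerning this height, the blind forecast of 45.0 kcal/mol for the barrier in electronic energy above the complex of the two partners at ωB97M-V/def2-TZVP//B3LYP-D3(BJ)/def2-SVP in the gas phase came out 7.0 kcal/mol too low.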